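The structures as drawn are `n1c2c(n(-c3cccc(N)[c:1]3[O-:4])c1N)cccc2.C[CH2:3][Br:8]>>c1c([c:1]([O:4][CH2:3]C)c(cc1)N)-n1c2c(nc1N)cccc2.[Br-:8]`. In the substrate, O4 bears the formal negative charge and is bonded to the ring carbon C1. One ring carbon next to C1 carries an amino group, and the other carries a fused bicyclic ring system joined through nitrogen. In the bromoethane, C3 is a methylene carbon that bears a methyl group and Br8. In the products, O4-C3 is a new bond, C3-Br8 is lost, and Br8 stands alone as bromide. The drawing shows an SN2 attack on an alkyl halide by an aryloxide. How high is the barrier of this step, and how many values can that one saddle point take when the kind of energy or the zero of the count changes? For what comes next, gas-phase electronic energy is meant, counted from the separated molecules, except where stated. The neural network potential OrbMol v2 provided both geometries and energies. The substrate and the bromoethane face a barrier that comes to 8.0 kcal/mol in electronic energy above the isolated molecules. The next kind of energy treats soft vibrations in a particular way. In the treatment of low modes after Grimme, each vibration's entropy lies between that of a harmonic oscillator and that of a free rotor, the softer the vibration, the closer to the rotor, while zero-point energy and enthalpy stay harmonic. Free energy (low modes treated after Grimme, at 298 K and 1 atm) in place of electronic energy lifts the barrier measured from the separated molecules by 12.5 kcal/mol. That gives the step a barrier that comes to 20.5 kcal/mol in free energy above the separated molecules. A second question concerns the zero of the count, because the two partners also form a minimum of their own on the reactant side. How far apart do these two zeros lie? The electronic barrier is 12.2 kcal/mol higher from the complex of both partners than from the separate molecules. The step then has a barrier that comes to 20.2 kcal/mol in electronic energy above the partners' complex. With free energy in its place, this step has a barrier that comes to 20.2 kcal/mol in free energy above the complex of both partners. The path was followed from a single initial conformer. The potential was fitted to ωB97M-V/def2-TZVPD.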